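The forecaster thought at once of a hydrogen shift across a cis diene. The structures allow that much to be read off by anyone. In `C[C@H:1](c1ccc(Cl)cc1)/[CH:4]=[CH:9]\[CH:5]=[CH2:6]` the hydrogen H1 stands on C1, a saturated carbon that also bears a methyl group and a para-chlorophenyl ring. C6 is the methylene end of the diene chain. In `C/[C:1](c1ccc(Cl)cc1)=[CH:4]/[CH:9]=[CH:5]\[CH3:6]` that hydrogen stands on C6. H1-C1 breaks and H1-C6 forms. C1-C4 rises to a double bond, and C4-C9 drops to a single bond. C9-C5 rises to a double bond, and C5-C6 drops to a single bond.

What would have to be known to guess the height of the climb? The forecaster reasoned that the carbon giving up the hydrogen is tertiary and benzylic, so that the aryl ring and the extra alkyl group should steady the stretched bond to hydrogen. It reasoned further that the product's new double bond would stand next to the ring and carry three substituents, so that the reaction should run downhill. Both effects were expected to bring the barrier under that of an unsubstituted pentadiene shift.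

What would have to be known to place the hydrogen between its two carbons? The forecaster argued that a step which releases energy should have its transition state shifted toward the reactant side. The hydrogen was expected to sit closer to C1 than to C6. The forecaster concluded that the transition state would be early.

Now to the calculation, beginning with geometry. How far does H1 have to travel? The starting point has H1-C1 measuring 1.10 Å at the reactant end of the path, and the journey ends with H1-C6 measuring 1.10 Å at the product end of the path. Where is the hydrogen at the saddle point? On the side it leaves, the optimised structure has H1-C1 measuring 1.45 Å at the transition state. The forecast of 1.42 Å for H1-C1 is 0.03 Å shorter than the calculated value and counts as a hit. On the side it approaches, the same structure shows H1-C6 measuring 1.44 Å. For this second distance, the forecast of 1.52 Å for H1-C6 is 0.08 Å longer than the calculated value and counts as a hit.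

A distance says where an atom is. It does not say what has become of the bonding, and a second measure is needed for that question. A word on conventions is due here: the bond orders are of Wiberg's kind, in the IAO basis and the charges are IAO charges, at B3LYP-D3(BJ)/def2-SVP. The hydrogen is tied to its two carbons with an H1-C1 bond order of 0.45 at the transition state and an H1-C6 bond order of 0.46. What of the carbon chain? Along it the calculation finds a C1-C4 bond order of 1.29, a C4-C9 bond order of 1.51 and a C9-C5 bond order of 1.41, and the chain closes with a C5-C6 bond order of 1.42. Does the hydrogen carry charge across? It bears a charge of 0.13 e on H1 at the reactant end of the path and a charge of 0.13 e on H1 at the transition state.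

How do the two bonds to hydrogen move relative to each other? Along the path H1-C1 and H1-C6 change together, and the path has a single stage. The whole set of changing bonds yields a synchronicity of 0.96 at the transition state.

How far has each bond come by the saddle point? H1-C1 stands at 52% of its change in bond order at the transition state. H1-C6 stands at 47% of its change in bond order. On average the two forming and breaking bonds stand at 50% of their change in bond order. On the position of the saddle point, the blind forecast that the transition state would be early does not hold: this is a central transition state.

That leaves the energies, and one must know what is counted from where: energies are given in electronic energy at PBE0-D3(BJ)/def2-SVP//B3LYP-D3(BJ)/def2-SVP in the gas phase, unless something else is named, and a barrier is counted from the reactant at its lowest located minimum. Which way does the reaction lean overall? The two sides are separated by a -7.2 kcal/mol reaction energy in electronic energy between the separate, relaxed molecules of the two sides at PBE0-D3(BJ)/def2-SVP//B3LYP-D3(BJ)/def2-SVP in the gas phase. Does a surrounding medium matter to the climb? Going from the gas phase to the SMD (solvation model based on density) continuum model of acetonitrile at B3LYP-D3(BJ)/def2-SVP, in electronic energy, moves the barrier, counted from the reactant at its lowest located minimum, by 0.9 kcal/mol, which counts as about the same. How much hangs on the functional chosen? One answer comes out as a barrier of 37.8 kcal/mol in electronic energy above the reactant at its lowest located minimum at ωB97M-V/def2-TZVP//B3LYP-D3(BJ)/def2-SVP in the gas phase. Another is a barrier of 33.3 kcal/mol in electronic energy above the reactant at its lowest located minimum at B3LYP-D3(BJ)/def2-SVP in the gas phase. A third functional puts before the hydrogen a barrier of 31.2 kcal/mol in electronic energy above the reactant at its lowest located minimum at PBE0-D3(BJ)/def2-SVP//B3LYP-D3(BJ)/def2-SVP in the gas phase. The blind forecast of 30.0 kcal/mol for the barrier in electronic energy above the reactant at its lowest located minimum at PBE0-D3(BJ)/def2-SVP//B3LYP-D3(BJ)/def2-SVP in the gas phase lies 1.2 kcal/mol under the calculated value and counts as a hit.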